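Which bonds have to be made and broken between the labelled atoms in `CO[C:9](=[CH2:1])[N-:4][N+:2]#[C:8]c1ccccc1>>CO[C:9]1=[N:4][N:2]=[C:8](c2ccccc2)[CH2:1]1`?

As drawn, from left to right, this step is a 1,5-electrocyclisation of an N-vinyl nitrile imine.

Let us go through them one at a time, starting with the new one. C8-C1 forms, and it is the single new connection between atoms in this step: it joins the two ends of the open chain. No connection between two atoms is lost. Every other change drawn here is one of bond multiplicity. C9-C1 drops to a single bond. N4-C9 rises to a double bond. C8-N2 drops from a triple bond to a double bond.

On the left-hand side of the arrow stands `[CH2:1]=[C:9]([N-:4][N+:2]#[C:8]c1ccccc1)OC`, one open-chain molecule with a backbone of five heavy atoms, C1 and C8 at its ends. It carries two formal charges on adjacent nitrogens: minus on N4, plus on N2. On the right-hand side stands `CO[C:9]1=[N:4][N:2]=[C:8](c2ccccc2)[CH2:1]1`, one neutral molecule built on a five-membered ring of three carbons and two adjacent nitrogens. C1 is a methylene carbon on both sides of the arrow, at the end of the chain on the left and in the ring on the right. At C8 sits a phenyl group, and at C9 a methoxy group.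

A reaction energy here is the product side's energy less the reactant side's, taken between the reactant and the product, each at its lowest located minimum; in this class one molecule becomes another; the geometries, the harmonic frequencies and the energies all come from one level, B3LYP-D3(BJ)/def2-SVP in the gas phase; free energies are for ideal gases at 298.15 K, each species at 1 atm. The correction of this step is +4.8 kcal/mol: its reaction energy is -45.6 kcal/mol in electronic energy and -40.8 kcal/mol in free energy. Of this correction +1.1 kcal/mol is zero-point energy and thermal enthalpy and +3.7 kcal/mol the entropy term. Class aside, over 14,077 computed steps in which one molecule becomes another, none larger than 26 non-hydrogen atoms, the corrections centre on a median of 0.0 kcal/mol, with four in five between -1.7 kcal/mol and +2.8 kcal/mol; a step of an unknown class can go by its electronic reaction energy alone, give or take 2.8 kcal/mol. Narrowed to this class (133 counted steps) the median correction is +3.5 kcal/mol and four in five fall between +2.4 kcal/mol and +4.0 kcal/mol; this step's own correction lies over that range. The finer rule puts the reaction energy in free energy of a further step of the class at its electronic reaction energy plus 3.5 kcal/mol, margin 1.1 kcal/mol (how far that range reaches from its median); a margin here is on the correction alone, not on the reaction energy's own accuracy. On this step the coarser rule adds nothing: -45.6 kcal/mol against -40.8 kcal/mol computed, 4.8 kcal/mol apart, outside the coarser rule's margin of 2.8 kcal/mol. Worked with the class's median, -45.6 kcal/mol plus 3.5 kcal/mol comes to -42.1 kcal/mol, 1.3 kcal/mol from the computed -40.8 kcal/mol, outside the class's margin of 1.1 kcal/mol; here the class's rule comes nearer. B3LYP-D3(BJ)/def2-SVP puts this step's electronic reaction energy too high: on the same geometries ωB97M-V/def2-TZVP gives -56.6 kcal/mol.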